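`CC(C)C[C:7](=[CH2:9])[CH2:6][S@@+:4](C)[CH2-:3]>>CC(C)C[C:7]([CH2:9][CH2:3][S:4]C)=[CH2:6]`

`CCO[C:7](=[CH2:9])[CH2:6][S@+:4](C)[CH2-:3]>>CCO[C:7]([CH2:9][CH2:3][S:4]C)=[CH2:6]`

The two reactions shown share their class: either one, taken from left to right as drawn, is a [2,3]-sigmatropic rearrangement of an allylic sulfonium or ammonium ylide.

Same in both: the left-hand side is a sulfonium ylide. S4 carries the positive charge and three carbons: a methyl, the negatively charged methylene C3, and the allylic methylene C6. C6 is bonded to C7, and C7 is double-bonded to the terminal methylene C9. The right-hand side is a neutral thioether in both: S4 carries the methyl and C3, C3 is bonded to C9, C9 to C7, and C7 is double-bonded to C6, now the terminal methylene. Comparing the two sides, for both members at once: C9-C3 forms, and C6-S4 breaks. C7-C6 rises to a double bond; C9-C7 drops to a single bond. The charges on S4 and C3 are gone on the right.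

Now the one thing that differs. The group on C7 is isobutyl in the isobutyl member, attached through its methylene carbon, and ethoxy in the ethoxy member, attached through its oxygen. It sits on C7 on both sides. C7 is an end of neither C9-C3 nor C6-S4: it stands next to C9 and C6, one bond from each. Its own bonds to those two carbons are the ones whose order changes.

Reaction energies are ranked with their signs, the more negative being the lower, and not ranked at 1.0 kcal/mol or less apart; the four numbers rest on the structures optimised at B3LYP-D3(BJ)/def2-SVP, on which the harmonic frequencies are computed at the same level; the level B3LYP-D3(BJ)/def2-SVP and the gas phase are common to the four reaction energies; both reaction energies are defined alike: the difference between the reactant and the product, each at its lowest located minimum, with the left-hand side subtracted; free energy is meant at 298.15 K, with each molecule as an ideal gas at 1 atm.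

For the reaction energy in electronic energy the calculation returns -55.5 kcal/mol for the isobutyl member and -58.0 kcal/mol for the ethoxy member: a difference of 2.5 kcal/mol, and the ethoxy member lies lower.

The reaction energies in free energy are -53.7 kcal/mol (the isobutyl member) and -55.5 kcal/mol (the ethoxy member): the ethoxy member is lower in reaction energy by 1.8 kcal/mol.

Run the ethoxy member's reaction forwards and the isobutyl member's backwards, on paper: the energy of that exchange is the ethoxy member's reaction energy less the isobutyl member's.

As the kind of energy changes, the isobutyl member's reaction energy shifts by +1.8 kcal/mol, the ethoxy member's by +2.5 kcal/mol; that takes the difference from -2.5 kcal/mol to -1.8 kcal/mol: a change of 0.7 kcal/mol.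

Within the class (32 counted pairs from 41 reactions), signs aside, the median is 1.4 kcal/mol for a reaction energy's shift and 0.5 kcal/mol for a difference's change, and 0.8 kcal/mol bounds the change in eight pairs out of ten; of 12 pairs with a lower member in electronic energy, that member is still the lower in free energy in 10, the other one in none, and the call is too close in 2; this pair was itself counted for the class.

If a pair is a new one of this class, no correction is applied: the difference in electronic energy is taken over in free energy, and eight times out of ten that misses by 0.8 kcal/mol or less; of the 12 ranked pairs the ranking survives in 10; a difference changes by 0.5 kcal/mol in the median, a reaction energy on its own shifts by 1.4 kcal/mol: at least twice as much; what is measured is the change of the kind of energy, not the error of the harmonic treatment.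

In this pair the difference changes by 0.7 kcal/mol, within the rule's 0.8 kcal/mol; in electronic energy as in free energy, the lower reaction energy belongs to the ethoxy member.

How often such an estimate holds was counted on some computed cases of the class; for further cases it may hold less often.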